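Student: How far along its path does the saddle point of this step lie, and does this step go with its class?

Tutor: Let us start from the reaction as drawn, with the labels on the reacting atoms: `COC(=O)[C:6]1=[C:2](C2CCC2)[O:7][C:3](=[O:5])[C:10]1=[O:4]>>COC(=O)[C:6]([C:2](C1CCC1)=[O:7])=[C:10]=[O:4].[C-:3]#[O+:5]`. Now look at what sits on and beside those atoms. C6 bears the methyl ester group, attached through the carbonyl carbon of that ester, and the methoxy oxygen stands on that same carbonyl carbon. C2 bears the cyclobutyl group, attached through one carbon of that group. C3 and C10 bear no carbon substituent outside the ring: each carries its own oxygen as a carbonyl group, O5 on C3 and O4 on C10. O7 bears no group either; it is the ring oxygen, bonded to C2 and to C3.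

The reactant is built on a five-membered ring of four carbons and one oxygen, and no ring atom holds a hydrogen. Go round that ring and you meet C6, C2, O7, C3 and C10, with C10 joined back to C6. C6 and C2 share the double bond of the ring, and the two carbonyl carbons, C3 and C10, are bonded to each other.

As drawn, from left to right, this step is a loss of carbon monoxide from a furan-2,3-dione to an alpha-oxoketene.

Now follow the atoms through the step. Two bonds break, O7-C3 and C3-C10, and both of them belong to C3. C3 leaves the ring with O5 still on it, so the small product is carbon monoxide, `[C-:3]#[O+:5]`. C3-O5 rises to the triple bond of that molecule. No bond forms as drawn: the atoms that remain open into the chain of `COC(=O)[C:6](=[C:10]=[O:4])[C:2](=[O:7])C1CCC1`. O7 stays on C2, and O7-C2 rises to a double bond. C2 is now a ketone carbon, still bearing the cyclobutyl group. C6-C2 drops to a single bond. C10-C6 rises to a double bond, and C10 keeps O4, so C6, C10 and O4 make up the ketene unit. C6 ends up bonded to three carbons: the carbonyl carbon of the ester, the ketone carbon C2 and the ketene carbon C10.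

At B3LYP-D3(BJ)/def2-SVP in the gas phase: electronic energies, counted from the minimum at the reactant end of the path; a bond's progress is the share made of its change in Wiberg bond order between the path's two ends. The barrier comes to 28.2 kcal/mol, the reaction energy to +16.0 kcal/mol. The saddle point in numbers: O7-C3 2.09 Å (bond order 0.23) and C3-C10 2.16 Å (bond order 0.30). The 158 steps of its class, computed alike, have a median of 69% for how far the two breaking bonds have come at the saddle point, and eight of ten lie between 65% and 74%; here it is 71% on the mean: this step lies inside that span. Up to a reaction energy of +18.8 kcal/mol, their median, these steps make up the less uphill half, with saddle points at a median of 67%; the other half at 72%: in this class the bonds have come less far at the saddle points of the less uphill steps; this step is of the less uphill half. Beside two other classes computed alike, from the most downhill on, each with its median reaction energy and the median of how far the bonds have come at its saddle points: 67 steps of the kind an allylboration of an aldehyde: -36.4 kcal/mol, 38%; 195 steps of the kind a rearrangement of an isocyanide to a nitrile: -19.3 kcal/mol, 61%; this step's own class, 158 steps: +18.8 kcal/mol, 69%. Over the steps of this step's class the bond in O7-C3's place is the further along at the saddle point in 78 of every 100, the one in C3-C10's place in 0; in 22 the two are level or no call can be made; for this step no call can be made. A next step of this step's class has 5 points to allow for around the class's median: eight of ten or more of its steps keep within that; less far the less uphill that next step is.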